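`c1cn[n:7][c:9]([N:6]=[N+:1]=[N-:8])c1>>c1cn[n:7]2[n:8][n:1][n:6][c:9]2c1`

`FC(F)(F)Oc1cc[c:9]([N:6]=[N+:1]=[N-:8])[n:7]n1>>FC(F)(F)Oc1cc[c:9]2[n:6][n:1][n:8][n:7]2n1`

The two reactions shown share their class: either one, taken from left to right as drawn, is an azide-tetrazole ring closure.

One group separates the two reactions: the hydrogen member carries a hydrogen atom on the ring carbon where the trifluoromethoxy member carries the trifluoromethoxy group. On the left-hand side of each reaction stands a single molecule, a six-membered ring with two adjacent nitrogen atoms, N7 and an unlabelled one. The open chain N6, N1, N8 is attached through N6 to C9, the ring carbon beside N7. This chain bears a formal plus charge on N1 and a formal minus charge on its free end, N8. On the right-hand side stands a single neutral molecule with two fused rings: the six-membered ring and a five-membered ring of N7, N8, N1, N6 and C9, the two rings sharing C9 and N7. The right-hand side has one new bond, N7-N8, which closes the five-membered ring. No connection between atoms is gone; the formal charges on N1 and N8 are. In the trifluoromethoxy member, the group is attached on both sides through its oxygen to the ring carbon opposite C9, the one bonded to the unlabelled ring nitrogen. That carbon lies two bonds from N7 and three from C9.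

One definition serves both members: right-hand side less left-hand side, taken between the reactant and the product, each at its lowest located minimum; the structures of reactants and products were optimised once, at B3LYP-D3(BJ)/def2-SVP, and both levels use them; the four reaction energies are electronic energies, computed for the gas phase; lower means more negative or less positive, and a lower member is named only where the two differ by more than 1.0 kcal/mol.

For the reaction energy at B3LYP-D3(BJ)/def2-SVP the calculation returns -5.4 kcal/mol for the hydrogen member and -3.7 kcal/mol for the trifluoromethoxy member, so that the hydrogen member lies 1.7 kcal/mol lower.

At B3LYP-D3(BJ)/def2-TZVP the hydrogen member shows a reaction energy of -4.4 kcal/mol, the trifluoromethoxy member one of -2.8 kcal/mol; the two differ by 1.6 kcal/mol, with the hydrogen member the lower.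

The difference, the trifluoromethoxy member's reaction energy less the hydrogen member's, is what a formal exchange would cost or give: the trifluoromethoxy member's reaction forwards together with the hydrogen member's backwards.

From B3LYP-D3(BJ)/def2-SVP to B3LYP-D3(BJ)/def2-TZVP, +1.0 kcal/mol is the shift of the hydrogen member's reaction energy and +0.9 kcal/mol that of the trifluoromethoxy member's; that takes the difference from +1.7 kcal/mol to +1.6 kcal/mol: a change of 0.1 kcal/mol.

Within the class (447 counted pairs from 391 reactions), the median sizes are 0.1 kcal/mol for the shift of a reaction energy and 0.1 kcal/mol for the change of a difference; in eight pairs out of ten the change stays at 0.3 kcal/mol or less; ranking is possible at B3LYP-D3(BJ)/def2-SVP for 162 pairs: at B3LYP-D3(BJ)/def2-TZVP the ranking comes out the same in 153, opposite in none, too close to call in 9; the pairs counted for the class include this pair.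

For one more pair from the class, estimate the difference at B3LYP-D3(BJ)/def2-TZVP by the one at B3LYP-D3(BJ)/def2-SVP; eight times out of ten the two lie within 0.3 kcal/mol; in 153 of the 162 ranked pairs the lower member stays the same; single reaction energies are shifted no more than differences in this class: 0.1 kcal/mol against 0.1 kcal/mol in the median; agreement between the two settings is counted; the accuracy of either level is a separate matter.

In this pair the difference changes by 0.1 kcal/mol, within the rule's 0.3 kcal/mol; at B3LYP-D3(BJ)/def2-SVP as at B3LYP-D3(BJ)/def2-TZVP, the lower reaction energy belongs to the hydrogen member.

How often such an estimate holds was counted on some computed cases of the class; for further cases it may hold less often.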